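Every member of this series joins an organic azide to one and the same alkyne, and the groups beside the reacting atoms can be read directly from the drawing. The vinyl member serves as the reference case: `C=C[N:9]=[N+:7]=[N-:6].c1coc(C[C:3]#[CH:4])n1>>C=C[n:9]1[n:7][n:6][cH:4][c:3]1Cc1ncco1`. Its azide, `C=C[N:9]=[N+:7]=[N-:6]`, is a chain of three nitrogen atoms. N9 carries the vinyl group, N7 stands in the middle of the chain, and N6 sits at its open end. Its partner, `[CH:4]#[C:3]Cc1ncco1`, is the alkyne common to all six members. C3 carries a methylene link to the oxazole ring, and C4 carries one hydrogen. Two bonds form, N9-C3 and N6-C4, and they close the triazole ring of `C=C[n:9]1[n:7][n:6][cH:4][c:3]1Cc1ncco1`. That ring, as drawn, has five atoms. In the product the methylene link stays on C3, now bonded to N9, and the vinyl group stays on N9.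

What differs from member to member sits in one place only, the group on N9. The alkyne, N7 and N6 are drawn alike throughout, and the varied group lies directly on a reacting atom. The members can be sorted by the carbon that is bonded to N9. In the vinyl member this carbon belongs to a double bond. In the other five it is a saturated carbon. The methyl azide, `C[N:9]=[N+:7]=[N-:6]`, has a carbon with three hydrogens on N9. Three members have a methylene carbon on N9, and they differ in what that carbon bears: a methyl group in `CC[N:9]=[N+:7]=[N-:6]`, a vinyl group in `C=CC[N:9]=[N+:7]=[N-:6]`, and a methoxy group in `COC[N:9]=[N+:7]=[N-:6]`. In the allyl member a double bond is therefore present, one carbon away from N9. In the isopropyl azide, `CC(C)[N:9]=[N+:7]=[N-:6]`, the carbon on N9 bears two methyl groups. For the methyl, ethyl and isopropyl members, the calculation describes the reacting atoms at the transition state as a ring of five atoms.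

How high is the barrier, and how much does it vary with the group on N9? The discussion now needs energies: unless something else is named, barriers are counted from the separated molecules and given in electronic energy, in the gas phase, at ωB97M-V/def2-TZVP//B3LYP-D3(BJ)/def2-SVP. Setting the vinyl and methyl azides beside each other, the barrier in electronic energy above the separated molecules at ωB97M-V/def2-TZVP//B3LYP-D3(BJ)/def2-SVP in the gas phase for the vinyl member, 18.1 kcal/mol, and that for the methyl member, 17.6 kcal/mol, are about the same. A second pair consists of two azides with a methylene carbon on N9, and here the barrier in electronic energy above the separated molecules at ωB97M-V/def2-TZVP//B3LYP-D3(BJ)/def2-SVP in the gas phase for the ethyl member, 17.0 kcal/mol, and that for the allyl member, 16.5 kcal/mol, are about the same. The remaining pair sets the methoxymethyl azide beside the isopropyl azide: the barrier in electronic energy above the separated molecules at ωB97M-V/def2-TZVP//B3LYP-D3(BJ)/def2-SVP in the gas phase for the methoxymethyl member, 17.1 kcal/mol, and that for the isopropyl member, 17.1 kcal/mol, are about the same. Across the six azides the calculation spans a range of 1.6 kcal/mol between the lowest and the highest value of the barrier in electronic energy above the separated molecules at ωB97M-V/def2-TZVP//B3LYP-D3(BJ)/def2-SVP in the gas phase in the series.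

Which other quantity varies from member to member beside the barrier? The reaction energy is the one to take up here, pair by pair. The opening pair brings a reaction energy for the vinyl member of -73.5 kcal/mol in electronic energy between the separate, relaxed molecules of the two sides at ωB97M-V/def2-TZVP//B3LYP-D3(BJ)/def2-SVP in the gas phase and a reaction energy for the methyl member of -77.3 kcal/mol in electronic energy between the separate, relaxed molecules of the two sides at ωB97M-V/def2-TZVP//B3LYP-D3(BJ)/def2-SVP in the gas phase. The second pair brings a reaction energy for the ethyl member of -78.1 kcal/mol in electronic energy between the separate, relaxed molecules of the two sides at ωB97M-V/def2-TZVP//B3LYP-D3(BJ)/def2-SVP in the gas phase and a reaction energy for the allyl member of -78.1 kcal/mol in electronic energy between the separate, relaxed molecules of the two sides at ωB97M-V/def2-TZVP//B3LYP-D3(BJ)/def2-SVP in the gas phase. The third pair brings a reaction energy for the methoxymethyl member of -76.9 kcal/mol in electronic energy between the separate, relaxed molecules of the two sides at ωB97M-V/def2-TZVP//B3LYP-D3(BJ)/def2-SVP in the gas phase and a reaction energy for the isopropyl member of -77.4 kcal/mol in electronic energy between the separate, relaxed molecules of the two sides at ωB97M-V/def2-TZVP//B3LYP-D3(BJ)/def2-SVP in the gas phase.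

The transition state itself is the remaining subject, and the bond orders are of Wiberg's kind, in the IAO basis, at B3LYP-D3(BJ)/def2-SVP. Where on the path does it stand? The optimised structures place it as follows: the transition state is early in all six members. How far have the two new bonds come in the vinyl member? N9-C3 stands at 21% of its change in bond order at the transition state of the vinyl member, and N6-C4 stands at 25% of its change in bond order. Averaged over the pair, the two forming bonds have made 23% of their change in bond order on average. For the saturated carbons on N9, the two bonds can be compared member by member. N6-C4 and N9-C3 are about equally far along at the transition state of the methyl member, and N6-C4 and N9-C3 are about equally far along at the transition state of the ethyl member. Likewise, N6-C4 and N9-C3 are about equally far along at the transition state of the allyl member. The two remaining azides read in the same terms: at the transition state of the methoxymethyl member, N6-C4 and N9-C3 are about equally far along, and at the transition state of the isopropyl member, N6-C4 and N9-C3 are about equally far along.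

How evenly do the bonds change across the six azides? The calculation reports a synchronicity of 0.91 at the transition state of the vinyl member, a synchronicity of 0.94 at the transition state of the methyl member and a synchronicity of 0.92 at the transition state of the ethyl member. Beside these stand a synchronicity of 0.96 at the transition state of the allyl member, a synchronicity of 0.93 at the transition state of the methoxymethyl member and a synchronicity of 0.93 at the transition state of the isopropyl member.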